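`CC(=O)/[CH:2]=[N+:7](/C)[O-:6].FC(F)(F)C(F)(F)[CH:8]=[CH2:3]>>CC(=O)[C@H:2]1[N:7](C)[O:6][CH2:3][C@H:8]1C(F)(F)C(F)(F)F`

`CC(=O)/[CH:2]=[N+:7](/C)[O-:6].N#CC[CH:8]=[CH2:3]>>CC(=O)[C@@H:2]1[N:7](C)[O:6][CH2:3][C@@H:8]1CC#N`

Taken from left to right as drawn, the one reaction is a 1,3-dipolar cycloaddition of a nitrone to an alkene and so is the other.

The pentafluoroethyl member and the cyanomethyl member start from the same nitrone, in which C2 carries an acetyl group and a hydrogen and is double-bonded to N7, while N7 carries a methyl group and O6. N7 bears a formal positive charge and O6 a formal negative charge. The second molecule on the left-hand side of each reaction is an alkene with the double bond C8-C3, where C3 is a methylene end and C8 carries one hydrogen and one further group. The right-hand side of each reaction is a single molecule with a ring of five atoms, running C2, N7, O6, C3, C8 and back to C2. Two bonds stand on the right-hand side that are absent from the left-hand side: C2-C8 and O6-C3. C2-N7 drops to a single bond, and C8-C3 drops to a single bond. The formal charges on N7 and O6 are gone on the right-hand side. The one group that is changed is the group on C8. In the pentafluoroethyl member, C8 is bonded to a carbon bearing two fluorine atoms and a trifluoromethyl group; in the cyanomethyl member, C8 is bonded to a methylene carbon bearing the cyano group. On the left-hand side this group sits on C8, one end of the double bond; on the right-hand side it sits on the same atom, now a ring atom bonded to C2 and C3.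

Both reaction energies are defined alike: the difference between the separate, relaxed molecules of the two sides, with the left-hand side subtracted; lower means more negative or less positive, and a lower member is named only where the two differ by more than 1.0 kcal/mol; what is compared throughout is the electronic reaction energy in the gas phase; the structures of reactants and products were optimised once, at B3LYP-D3(BJ)/def2-SVP, and both levels use them. The reaction energies at M06-2X/def2-TZVP are -28.2 kcal/mol (the pentafluoroethyl member) and -29.9 kcal/mol (the cyanomethyl member), so that the cyanomethyl member lies 1.7 kcal/mol lower. At ωB97M-V/def2-TZVP, -29.7 kcal/mol is computed as the reaction energy of the pentafluoroethyl member, -31.3 kcal/mol as that of the cyanomethyl member; the two differ by 1.6 kcal/mol, with the cyanomethyl member the lower. On paper, the cyanomethyl member's reaction forwards and the pentafluoroethyl member's backwards add up to an exchange, whose energy is the cyanomethyl member's reaction energy less the pentafluoroethyl member's. The step from M06-2X/def2-TZVP to ωB97M-V/def2-TZVP changes the reaction energy of the pentafluoroethyl member by -1.5 kcal/mol and that of the cyanomethyl member by -1.4 kcal/mol; that takes the difference from -1.7 kcal/mol to -1.6 kcal/mol: a change of 0.1 kcal/mol. In this class, where 278 pairs of 342 reactions are counted, a reaction energy shifts by 1.5 kcal/mol in the median, a difference by 0.4 kcal/mol (sizes only); eight in ten differences change by 0.6 kcal/mol at most; a lower member is named at M06-2X/def2-TZVP in 182 pairs; at ωB97M-V/def2-TZVP that member stays lower in 168, gives way in none, and the call is too close in 14; that count includes this pair. For one more pair from the class, take the difference as it stands at M06-2X/def2-TZVP and use that value at ωB97M-V/def2-TZVP: eight pairs out of ten stay within 0.6 kcal/mol; the lower member stays the lower in 168 of 182 pairs that can be ranked; for a single reaction energy the median shift is 1.5 kcal/mol, two times the difference's 0.4 kcal/mol or more; the 0.6 kcal/mol reflects how the differences scatter, not how accurate either level is. In this pair the difference changes by 0.1 kcal/mol, within the rule's 0.6 kcal/mol; the cyanomethyl member stays the lower member, at M06-2X/def2-TZVP and at ωB97M-V/def2-TZVP.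

How often such an estimate holds was counted on some computed cases of the class; for further cases it may hold less often.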